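I read the reactant first: `COC[C:6]([S:8][CH2:5][CH:9]=[CH2:2])=[CH2:3]`. C6 bears the methoxymethyl group. C6 also holds a double bond to C3, a bare methylene end. S8 sits on C6. On the far side of S8 comes C5, a methylene, joined to C9. C9 carries a double bond to C2, a second methylene end. C3 and C2 carry hydrogen alone. The methoxymethyl group is the one substituent on the chain.

What can happen? C3 and C2 are two ends that can meet. C3-C2 forms. S8-C5 breaks. C6-S8 rises to a double bond, and so does C5-C9. C3-C6 drops to a single bond, and C9-C2 does the same. I write that down as `COC[C:6]([S:8][CH2:5][CH:9]=[CH2:2])=[CH2:3]>>COC[C:6](=[S:8])[CH2:3][CH2:2][CH:9]=[CH2:5]`. It delivers `[CH2:5]=[CH:9][CH2:2][CH2:3][C:6](=[S:8])COC`. The reacting atoms C3, C6, S8, C5, C9 and C2 form a ring of six atoms at the transition state.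

Is there a fork at all? The bonds give none: both paths make and break the same ones. The fork lies in shape alone. One path goes through a chair, the other through a boat.

The forecaster reasoned that the methoxymethyl group would stand outside the ring as a spectator. It reasoned that the chair would stagger the two allylic fragments. The boat should eclipse the two partial pi systems. The forecaster argued that this contact would raise the boat. The forecaster thought that the long carbon-sulfur bonds would relax the ring and lessen the chair preference a little. The forecaster expected that the chair path would have the lower barrier. It guessed a definite size for the gap between the two.

Unless something else is named, an energy here is an electronic energy at ωB97M-V/def2-TZVP on geometries from B3LYP-D3(BJ)/def2-SVP in the gas phase, and a barrier is counted from the reactant at its lowest located minimum. The blind forecast that the chair path would have the lower barrier holds: the barrier in electronic energy above the reactant at its lowest located minimum at ωB97M-V/def2-TZVP//B3LYP-D3(BJ)/def2-SVP in the gas phase on the boat path, 29.4 kcal/mol, is higher than that on the chair path, 25.0 kcal/mol. On the size of the separation, the blind forecast of 4.0 kcal/mol for the gap by which the chair path would lie below the other, both barriers taken in electronic energy above the reactant at its lowest located minimum at ωB97M-V/def2-TZVP//B3LYP-D3(BJ)/def2-SVP in the gas phase, came out 0.4 kcal/mol too small, which counts as a hit.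

I commit to the comparison of the two paths now. The barrier in electronic energy above the reactant at its lowest located minimum at ωB97M-V/def2-TZVP//B3LYP-D3(BJ)/def2-SVP in the gas phase of the chair path lies 4.4 kcal/mol below that of the boat path. The chair path is favoured over the boat path, of the paths computed.

Now I go to each saddle point in turn. Bond orders are Wiberg bond orders in the IAO basis, at B3LYP-D3(BJ)/def2-SVP. I take the chair. C3-C2 has covered 44% of the way to its product bond order at the chair transition state, and S8-C5 has covered 52% of the way to its product bond order. On average the two forming and breaking bonds stand at 48% of their change in bond order.

I take the boat next. C3-C2 has covered 39% of the way to its product bond order at the boat transition state, and S8-C5 has covered 58% of the way to its product bond order. On average the two forming and breaking bonds stand at 49% of their change in bond order.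

Where do the two saddle points stand on the way? The transition state is central in both paths. I set the two means side by side. The mean share of their change in bond order that the two forming and breaking bonds have made at the boat transition state, 49%, and that at the chair transition state, 48%, are about the same.

I look at the breaking bond alone: the share of its change in bond order that S8-C5 has made at the chair transition state, 52%, is smaller than that at the boat transition state, 58%. How evenly do the two bonds move? The synchronicity at the boat transition state, 0.80, is smaller than that at the chair transition state, 0.91.

Both paths end in the same structure, `C=CCCC(=S)COC`. The reaction energy in electronic energy between the separate, relaxed molecules of the two sides at ωB97M-V/def2-TZVP//B3LYP-D3(BJ)/def2-SVP in the gas phase on the boat path, -4.6 kcal/mol, and that on the chair path, -4.6 kcal/mol, are about the same.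

Last, I make the same comparison from the geometry optimisation: the barrier in electronic energy above the reactant at its lowest located minimum at B3LYP-D3(BJ)/def2-SVP in the gas phase on the chair path, 18.2 kcal/mol, is lower than that on the boat path, 22.0 kcal/mol.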